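I take the step as drawn: `COc1ccccc1N1CCN(Cn2c(=O)oc3ccc[n:7]c32)CC1.CNC(=O)[CH2:5][Cl:1]>>CNC(=O)[CH2:5][n+:7]1cccc2oc(=O)n(CN3CCN(c4ccccc4OC)CC3)c21.[Cl-:1]`. The forecaster thought at once of charge: two neutral partners should give a cation and a chloride anion, and that separation should cost energy.

As drawn, the step is an SN2 attack on an alkyl halide by the ring nitrogen of a pyridine-type heteroarene.

I read the structures next. The substrate has a six-membered ring fused to a five-membered ring. N7 is the only nitrogen of the six-membered ring. In the chloroacetamide, C5 stands between Cl1 and the amide carbonyl carbon. Which bonds change? N7-C5 forms. C5-Cl1 breaks.

Now the forecaster's weighing. The forecaster reasoned that the amide carbonyl beside C5 would make C5 a better electrophile. It reasoned that the cyclic carbamate on the fused ring should weaken N7 as a nucleophile. The forecaster judged that these opposing effects should balance in one figure for the barrier.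

Then the geometry. The forecaster expected C5-Cl1 to be stretched at the transition state because chloride should have departed substantially. The forecaster expected N7-C5 to remain longer than in the product, with the new bond formed to a large degree.

I turn to the calculation. OrbMol v2, a neural network potential, gave the geometries and energies. The zero is the complex of the two partners, the scale gas-phase electronic energy, unless said otherwise.

I begin with the bond that breaks. The reactant shows a C5-Cl1 distance of 1.79 Å at the reactant end of the path. The saddle point has a C5-Cl1 distance of 2.41 Å at the transition state. The forecast of 2.36 Å for C5-Cl1 proved 0.05 Å too short.

The new bond is my next question. The optimised saddle point has an N7-C5 distance of 1.95 Å at the transition state. The forecast of 1.98 Å for N7-C5 proved 0.03 Å too long. For comparison, the product has an N7-C5 distance of 1.47 Å at the product end of the path.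

Lengths alone leave me wanting a second measure. Bond orders (Wiberg) and charges are from GFN2-xTB. The saddle point carries a bond order of 0.40 for N7-C5 at the transition state, beside a bond order of 0.45 for C5-Cl1.

Now the two partners. The substrate has given up charge at the transition state. The chloroacetamide has taken up charge at the transition state.

One question remains: how high is the step? The calculation gives it a 39.9 kcal/mol barrier. The blind forecast of 25.0 kcal/mol for the barrier proved 14.9 kcal/mol too low. Only one starting conformer was followed. The potential was fitted to reproduce ωB97M-V/def2-TZVPD.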